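In `C[CH:4]=[N+:9]=[N-:8].NC(=O)[CH:5]=[CH2:1]>>C[C@H:4]1[N:9]=[N:8][CH2:1][C@H:5]1C(N)=O`, the bonds to be made are C4-C5 and N8-C1. The step drawn here, read from left to right, is a 1,3-dipolar cycloaddition of a diazo compound to an alkene. Of the other bonds that change, C4-N9 drops to a single bond and C5-C1 drops to a single bond, while N9-N8 is drawn as a double bond on both sides of the arrow.

The diazo compound `C[CH:4]=[N+:9]=[N-:8]` offers a chain of three reacting atoms, C4, N9 and N8. C4 carries a methyl group and one hydrogen and is doubly bonded to N9. N9, the central atom of the chain, bears a formal positive charge, and N8, the terminal atom, bears a formal negative charge. The alkene `[CH2:1]=[CH:5]C(N)=O` offers two reacting atoms. C1 is a methylene end with two hydrogens. C5 carries one hydrogen and the primary amide group, attached through its carbonyl carbon.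

The labels fix the pairing of the ends: C4, the carbon end of the diazo chain, is joined to C5, the carbon that bears the amide group, and N8, the nitrogen end, is joined to the methylene end C1. The equation states which atoms end up bonded; the sequence in which the two new bonds arise lies outside what it shows.

The product `C[C@H:4]1[N:9]=[N:8][CH2:1][C@H:5]1C(N)=O` holds a new five-membered ring, closed by C4-C5 and N8-C1, with its two nitrogen atoms adjacent and free of formal charge. C4 now bears the methyl group and C5 the amide group, each with one hydrogen, and both are drawn as stereocentres of defined configuration.

In this class two molecules meet at the saddle point; level, geometries and harmonic frequencies: B3LYP-D3(BJ)/def2-SVP, gas phase; both barriers count from the separated molecules. Vibrations keep half a quantum each even at absolute zero: the zero-point energy; its change on the way to the saddle point goes into the barrier. The barrier goes from 6.6 kcal/mol in electronic energy to 8.6 kcal/mol with zero-point energy: by +2.0 kcal/mol. 641 reactions of the class are counted: their median correction is +1.6 kcal/mol, and four of five run from +1.2 kcal/mol to +2.0 kcal/mol. For a further reaction of the class: its electronic barrier plus 1.6 kcal/mol, margin 0.4 kcal/mol: enough in at least four of five counted reactions. 6.6 kcal/mol plus 1.6 kcal/mol makes 8.2 kcal/mol; computed: 8.6 kcal/mol; the gap, 0.4 kcal/mol, lies inside the margin.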